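Take the drawing as it stands, `O=[C:4]=[CH:9]/[CH:3]=[C:5](/c1ccc(F)cc1)[CH:6]=[CH2:8]>>O=[C:4]1[CH2:8][CH:6]=[C:5](c2ccc(F)cc2)[CH:3]=[CH:9]1`, and look at what hangs on the reacting atoms. The left side is one open chain of six carbons, running C4, C9, C3, C5, C6, C8. C4 carries the ketene oxygen and no hydrogen. C9 and C3 carry one hydrogen each. The one substituent on the chain sits on C5: a para-fluorophenyl group, with the fluorine para to the link to C5. C6 carries one hydrogen, and C8 is a plain methylene end with two hydrogens. So the two chain ends are C4, bonded to oxygen, and C8, bonded to hydrogens and to C6. Neither end carries the aryl group. C5 lies two bonds from C8 by way of C6, and three bonds from C4 by way of C3 and C9. Along the chain the drawn bonds alternate: C4-C9 double, C9-C3 single, C3-C5 double, C5-C6 single, C6-C8 double.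

The right side is a six-membered ring ketone with the aryl group still in place. Walking round it from the carbonyl carbon, C4 is bonded to C9, C9 is double-bonded to C3, C3 is bonded to C5, C5 is double-bonded to C6, C6 is bonded to C8, and C8 is bonded back to C4.

The step drawn here, read from left to right, is a six-electron ring closure of a dienylketene to a cyclohexa-2,4-dienone.

Comparing the two drawings, one new bond is needed: C4-C8 forms, and that closes the ring. No bond breaks in the drawing. The old chain links all stay, each with a new drawn order. C4-C9 drops to a single bond. C9-C3 rises to a double bond. C3-C5 drops to a single bond. C5-C6 rises to a double bond. C6-C8 drops to a single bond. The carbon-oxygen bond is double on both sides, and every hydrogen stays on its carbon, so C8 is still a methylene, now a ring member between C6 and the carbonyl carbon C4. The aryl group on C5 ends up on a ring double bond shared with C6.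

A bond's progress is the share made of its change in Wiberg bond order from end to end of the path; the energies, electronic, in the gas phase, at B3LYP-D3(BJ)/def2-SVP, count from the minimum at the reactant end of the path. 6.8 kcal/mol up to the saddle point, -28.4 kcal/mol from end to end of the path. The saddle point in numbers: C4-C8 2.20 Å (bond order 0.28). There the forming bond has come 28% of its way; in its class, 94 steps computed alike, the median is 28% and eight of ten lie between 25% and 29%: this step lies at that median. Halved at the median of their reaction energies, -28.2 kcal/mol, these steps show a median of 27% at the saddle points of the more downhill half and of 28% in the other half: within a point of each other: in this class the two halves do not part; this step is of the more downhill half. Beside two other classes computed alike, from the most downhill on, each with its median reaction energy and the median of how far the bonds have come at its saddle points: a 1,3-dipolar cycloaddition of a nitrile ylide to an alkyne, 46 steps: -91.5 kcal/mol, 16%; this step's class, 94 steps: -28.2 kcal/mol, 28%; an azide-tetrazole ring closure, 382 steps: +0.9 kcal/mol, 36%. On a next step of this step's class allow for 3 points to either side of the class's median: eight of ten or more of its steps lie within that. At the more reliable ωB97M-V/def2-TZVP the median reaction energy for the azide-tetrazole ring closure would be about -5 kcal/mol in place of +0.9 kcal/mol, so over half of the steps counted for it are downhill, not uphill.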